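`N#CC[N:8]=[N+:5]=[N-:9].C/[CH:4]=[CH:6]/C#N`

Student: When the azide adds across the alkene, what actually happens to the bonds along the way, and how high does the energy get?

Start with the bonds themselves. N8-C6 forms and N9-C4 forms, and these are the two links that have to be made. Nothing is cut outright. Now the molecules. The azide is `N#CC[N:8]=[N+:5]=[N-:9]`. Its three nitrogens stand in a row, N8, N5 and N9. N8 carries a methylene group that bears a cyano group, the middle atom N5 is drawn with a positive formal charge, and the terminal atom N9 is drawn with a negative one. The alkene is `C/[CH:4]=[CH:6]/C#N`. C4 carries the methyl group and C6 carries the cyano group, with a double bond drawn between them.

The product is `C[C@H:4]1[N:9]=[N:5][N:8](CC#N)[C@@H:6]1C#N`. Read round its ring: C4, N9, N5, N8, C6, and back to C4. In the drawing C6-C4 drops to a single bond, and N8-N5 drops to a single bond as well. The formal charges of the azide are gone. At the transition state the reacting atoms form a ring of five atoms.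

That leaves three things open. Where on the path does the transition state lie? Do the bonds change in one go or in separate phases? And how high is the top?

Two conventions are needed for what comes next. On energies, unless something else is named, an energy here is an electronic energy at B3LYP-D3(BJ)/def2-SVP in the gas phase, and a barrier is counted from the complex of the two partners. On bonding, bond orders are Wiberg bond orders in the IAO basis.

Now walk from the reactant end toward the product end, and keep your eye on the two gaps that must close, the one between N8 and C6 and the one between N9 and C4. Take the top of the profile as your opening stop. In the calculation, at 46% of the stretch of the path in which the bonds change the electronic energy at B3LYP-D3(BJ)/def2-SVP in the gas phase is 22.1 kcal/mol above the complex of the two partners, with N8-C6 at 2.16 Å (bond order 0.32), N9-C4 at 2.04 Å (0.42). Note both distances and both bond orders there, and set them beside ordinary single bonds as you know them.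

What does that say about the position of the saddle point? Judged by how far the bond changes have come, the transition state is early.

Go on past the top and look at the same two contacts again, this time on the product side of the hill. At 75% of the stretch of the path in which the bonds change the electronic energy at B3LYP-D3(BJ)/def2-SVP in the gas phase is 11.0 kcal/mol above the complex of the two partners, with N8-C6 at 1.89 Å (bond order 0.65), N9-C4 at 1.72 Å (0.79). Compare for yourself the two stops: the distances, the bond orders, the energy.

Is there any pause on the way, any place where the path splits into phases? Along the path the bonds change in one stage.

Finally the height of the hill. The computed path has a barrier in electronic energy above the complex of the two partners at B3LYP-D3(BJ)/def2-SVP in the gas phase that comes to 22.1 kcal/mol. Single-point energies on the same geometries yield a barrier in electronic energy above the complex of the two partners at ωB97M-V/def2-TZVP//B3LYP-D3(BJ)/def2-SVP in the gas phase that comes to 25.2 kcal/mol.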